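How high is the barrier when this amine meets this chloride, and what does the transition state look like?

Let us begin with what the forecaster had in front of it. It could see the drawn structures, the bonds that change, the level of theory, the medium and the question asked. It could see no number from the calculation. The step as drawn is `COC(=O)C[N:7](C)C.C[CH2:4][Cl:9]>>COC(=O)C[N+:7](C)(C)[CH2:4]C.[Cl-:9]`.

The step drawn here, read from left to right, is a Menshutkin reaction (an amine with an alkyl halide).

Partner A is `COC(=O)C[N:7](C)C`, which bears N7, and partner B is `C[CH2:4][Cl:9]`, which bears C4 and Cl9.

Read the drawing slowly. In partner A, N7 carries two methyl groups and a methylene carbon, and that methylene carbon leads on to the ester group. In partner B, C4 is a methylene carbon that bears one methyl group and Cl9. In this step N7-C4 forms and C4-Cl9 breaks. The right-hand side shows a nitrogen with a positive formal charge and a free chloride ion.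

Now follow the forecaster's thinking. The forecaster reasoned that N7 would displace Cl9 from the back of C4 in one concerted move. The forecaster reasoned that the nearby ester group would lower the energy of the nitrogen lone pair, and that this should make the amine a slightly weaker attacker. The forecaster thought the methyl group on C4 would add some resistance to the attack. Chloride was thought to be a moderate leaving group. The forecaster reasoned that the medium would stabilise the developing charge separation, and that bringing two molecules together should cost free energy. From these points the forecaster inferred a barrier in free energy. The forecaster pictured the carbon-chlorine bond stretched beyond its normal length, and it pictured the new nitrogen-carbon bond still elongated beyond its final length. The forecaster weighed how far each bond should have changed, and it concluded that the transition state would be central.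

Now to the calculation. The transition state has a single imaginary frequency of 405i cm-1. Of the stretching of the two forming and breaking bonds in the imaginary mode, N7-C4 makes up 52%. The path runs in one stage.

Take the breaking bond next. Partner B comes in with a C4-Cl9 distance of 1.85 Å at the reactant end of the path. The optimised saddle point has a C4-Cl9 distance of 2.34 Å at the transition state. The forecast of 2.40 Å for C4-Cl9 was 0.06 Å too long, which counts as a hit.

What about the new bond? The same structure has an N7-C4 distance of 2.30 Å. The forecast of 2.10 Å for N7-C4 was 0.20 Å too short. The path finishes with an N7-C4 distance of 1.53 Å at the product end of the path. The three reacting atoms make an angle N7-C4-Cl9 of 159° at the transition state.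

How far have the two bonds come? By bond order is meant the Wiberg bond order in the IAO basis, by charge the IAO charge, at B3LYP-D3(BJ)/ma-def2-SVP (with p functions on hydrogen). The chlorine atom has -0.21 e on Cl9 at the reactant end of the path and -0.64 e on Cl9 at the transition state. The nitrogen atom has -0.24 e on N7 at the reactant end of the path and -0.15 e on N7 at the transition state. For the bonds themselves, the computed structure has N7-C4 with a bond order of 0.29 and C4-Cl9 with a bond order of 0.47. N7-C4 stands at 31% of its change in bond order, and C4-Cl9 stands at 50% of its change in bond order. The two forming and breaking bonds have made 41% of their change in bond order on average. The blind forecast that the transition state would be central holds: the transition state is central.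

What does it cost to reach this shape? What follows is free energy (low modes after Grimme, 1 M) at ωB97M-V/def2-TZVP on geometries from B3LYP-D3(BJ)/ma-def2-SVP (with p functions on hydrogen) in a conductor-like polarizable continuum model of acetonitrile wherever nothing else is named, with each barrier counted from the separated molecules; the geometries were optimised in that medium too.

The electronic distortion energy of partner B at B3LYP-D3(BJ)/ma-def2-SVP (with p functions on hydrogen) in a conductor-like polarizable continuum model of acetonitrile, 20.2 kcal/mol, is larger than that of partner A, 0.7 kcal/mol. Against those costs stands an electronic interaction energy of -12.0 kcal/mol between the two distorted partners at the transition state at B3LYP-D3(BJ)/ma-def2-SVP (with p functions on hydrogen) in a conductor-like polarizable continuum model of acetonitrile. Next come the frontier orbitals of the two partners. The gap from the HOMO of partner B to the LUMO of partner A at B3LYP-D3(BJ)/ma-def2-SVP (with p functions on hydrogen), 8.1 eV, is larger than the gap from the HOMO of partner A to the LUMO of partner B at B3LYP-D3(BJ)/ma-def2-SVP (with p functions on hydrogen), 6.0 eV.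

Across the whole step the calculation has a reaction energy of -4.2 kcal/mol in free energy (low modes after Grimme, 1 M) between the separate, relaxed molecules of the two sides at ωB97M-V/def2-TZVP//B3LYP-D3(BJ)/ma-def2-SVP (with p functions on hydrogen) in a conductor-like polarizable continuum model of acetonitrile.

Now for the climb itself. The calculation gives a barrier in electronic energy above the separated molecules at B3LYP-D3(BJ)/ma-def2-SVP (with p functions on hydrogen) in a conductor-like polarizable continuum model of acetonitrile that comes to 9.0 kcal/mol. The question from the start has its answer in a barrier in free energy (low modes after Grimme, 1 M) above the separated molecules at ωB97M-V/def2-TZVP//B3LYP-D3(BJ)/ma-def2-SVP (with p functions on hydrogen) in a conductor-like polarizable continuum model of acetonitrile that comes to 27.5 kcal/mol. The blind forecast of 25.0 kcal/mol for the barrier in free energy (low modes after Grimme, 1 M) above the separated molecules at ωB97M-V/def2-TZVP//B3LYP-D3(BJ)/ma-def2-SVP (with p functions on hydrogen) in a conductor-like polarizable continuum model of acetonitrile was 2.5 kcal/mol too low.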